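Which alkene comes out of this thiocyanate when it rearranges, the Z-alkene or the E-alkene, and how high is the barrier to each?

Let us begin with the drawing, because a good deal can be read from it. Here is the starting molecule with its reacting atoms labelled: `FC(F)(F)c1ccc([C@@H:4]([CH:3]=[CH2:7])[S:1][C:9]#[N:5])cc1`. Look at C4. It carries a hydrogen, a benzene ring with a trifluoromethyl group in the para position, the sulfur S1 and the alkene carbon C3. Next to it, C3 is joined by a double bond to C7, a methylene end. On the other side of C4, S1 carries the cyano group, in which C9 is joined to N5 by a triple bond.

Now the change itself, as drawn: `FC(F)(F)c1ccc([C@@H:4]([CH:3]=[CH2:7])[S:1][C:9]#[N:5])cc1>>FC(F)(F)c1ccc(/[CH:4]=[CH:3]\[CH2:7][N:5]=[C:9]=[S:1])cc1`. N5-C7 forms and S1-C4 breaks. C4-C3 rises to a double bond and C3-C7 drops to a single bond. N5-C9 drops to a double bond and C9-S1 rises to a double bond. The sulfur end lets go of C4 and the nitrogen end takes hold of C7, leaving an isothiocyanate group on C7. At the transition state, S1, C9, N5, C7, C3 and C4 form a ring of six atoms.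

Both paths make and break the same bonds, and they go by the name of the new alkene. The aryl ring and C7 stand on the same side of the new double bond in the Z-alkene, `FC(F)(F)c1ccc(/C=C\CN=C=S)cc1`, and on opposite sides in the E-alkene, `FC(F)(F)c1ccc(/C=C/CN=C=S)cc1`.

Before any numbers, consider what one would expect from the structures alone. The forecaster pictured a chair at the transition state. It reasoned that the aryl ring on C4 would sit pseudoequatorial on the way to the E-alkene and pseudoaxial on the way to the Z-alkene. The forecaster reasoned that a pseudoaxial ring would press against the forming isothiocyanate fragment and would twist slightly out of conjugation with the developing C4-C3 double bond. It thought that the cis arrangement of the aryl ring and the methylene group would already be felt before the transition state. The forecaster expected that the E-alkene path would have the lower barrier. The forecaster judged that the gap would be what an equatorial aryl group gains over an axial one in a six-membered chair.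

Read every energy as electronic energy at ωB97M-V/def2-TZVP on geometries from B3LYP-D3(BJ)/def2-SVP in the gas phase unless the sentence names something else, and every barrier as measured from the minimum at the reactant end of the path. The blind forecast that the E-alkene path would have the lower barrier holds: the barrier in electronic energy above the minimum at the reactant end of the path at ωB97M-V/def2-TZVP//B3LYP-D3(BJ)/def2-SVP in the gas phase on the E-alkene path, 22.7 kcal/mol, is lower than that on the Z-alkene path, 25.7 kcal/mol. On the size of the gap, the blind forecast of 2.5 kcal/mol for the gap by which the E-alkene path would lie below the other, both barriers taken in electronic energy above the minimum at the reactant end of the path at ωB97M-V/def2-TZVP//B3LYP-D3(BJ)/def2-SVP in the gas phase, came out 0.5 kcal/mol too small, which counts as a hit.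

Side by side, the barrier in electronic energy above the minimum at the reactant end of the path at ωB97M-V/def2-TZVP//B3LYP-D3(BJ)/def2-SVP in the gas phase of the E-alkene path lies 3.0 kcal/mol below that of the Z-alkene path, and the E-alkene path is favoured over the Z-alkene path, of the paths computed.

What, then, do the two transition states look like? For the next questions, keep one convention in mind: the bond orders are of Wiberg's kind, in the IAO basis, at B3LYP-D3(BJ)/def2-SVP. Where does each saddle point stand between the two ends of its path? The transition state is central in both paths. Which of the two drawn bonds has moved on further, S1-C4 or N5-C7? At the Z-alkene transition state, S1-C4 is further along than N5-C7, and at the E-alkene transition state, S1-C4 is further along than N5-C7. Put the two paths next to each other, share by share, and the two paths are about the same in the mean share of their change in bond order that the two forming and breaking bonds have made, the share of its change in bond order that N5-C7 has made, the share of its change in bond order that S1-C4 has made and the synchronicity, all at the transition state.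

Turn now from the saddle points to the ends of the paths, where the two alkenes lie as products. The reaction energy in electronic energy between the minima at the two ends of the path at ωB97M-V/def2-TZVP//B3LYP-D3(BJ)/def2-SVP in the gas phase on the Z-alkene path, -6.4 kcal/mol, and that on the E-alkene path, -7.3 kcal/mol, are about the same.

One more pair of barriers remains. The calculation also gives a 15.3 kcal/mol barrier in electronic energy above the minimum at the reactant end of the path at B3LYP-D3(BJ)/def2-SVP in the gas phase on the Z-alkene path, beside a 12.3 kcal/mol barrier in electronic energy above the minimum at the reactant end of the path at B3LYP-D3(BJ)/def2-SVP in the gas phase on the E-alkene path.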